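The step is drawn as `o1ccc(n1)-c1cc(-c2n[c:4]([O-:6])c(F)cn2)nn1CCC(F)(F)F.[CH3:9][Cl:2]>>FC(CCn1c(-c2ccon2)cc(-c2ncc(F)[c:4](n2)[O:6][CH3:9])n1)(F)F.[Cl-:2]`. O6 carries the formal negative charge and sits on C4, a ring carbon with a ring nitrogen on one side and the fluorine-bearing carbon on the other. C9 is a methyl carbon, and Cl2 is its one neighbour other than hydrogen. The anion's six-membered ring holds two nitrogens, and the carbon between them carries a five-membered ring with two nitrogens of its own, which bears a trifluoropropyl chain and a further five-membered ring. As drawn, the step is a substitution of halide by an aryloxide. Between the two sides, O6-C9 forms and C9-Cl2 breaks, and the formal negative charge moves from O6 to Cl2.

How high is the saddle point of this step? Does that figure stay the same when the kind of energy changes, and when the zero of the count changes? For all that comes next, the measure is gas-phase electronic energy, from the isolated molecules, unless said otherwise. The structures and energies were produced by the neural network potential OrbMol v2. On that convention the step has a barrier of 8.0 kcal/mol above the separate molecules, in electronic energy. The path started from one initial conformer.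

Bare electronic energy is one kind of energy among several. The treatment of low modes after Grimme gives each vibration an entropy between that of a harmonic oscillator and that of a free rotor, nearer the rotor the softer the vibration, while zero-point energy and enthalpy stay harmonic. The barrier from the separate molecules rises by 11.9 kcal/mol when free energy (1 atm, 298 K, Grimme's treatment of low modes) replaces electronic energy. The step then carries a barrier of 19.9 kcal/mol above the separate molecules, in free energy.

The zero of the count is open as well: the two reactants can be taken as separate molecules or as the pair that they form. Taken from the pair, the same saddle point has a barrier of 20.2 kcal/mol above the complex of the two partners, in electronic energy. Counting from the partners' complex instead of the separated molecules adds 12.2 kcal/mol to the electronic barrier. Beside it stands a barrier of 21.5 kcal/mol above the two partners' complex, in free energy. The potential approximates ωB97M-V with def2-TZVPD.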